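`C[BH-:5](C)[N+:2](C1OCCO1)=[C:3](C)C`

Two methyl groups and a hydrogen, H5, sit on the negatively charged boron B5, and two methyl groups sit on C3. The positively charged N2 between these two atoms also bears a five-membered ring with two oxygens, joined through the ring carbon that lies between those oxygens. The reaction as drawn is `C[BH-:5](C)[N+:2](C1OCCO1)=[C:3](C)C>>C[B:5](C)[N:2](C1OCCO1)[CH:3](C)C`.

As drawn, from left to right, this step is a hydride shift from boron to carbon in the Lewis adduct of a borane and an imine. The step starts from the Lewis adduct of the borane and the imine, and the B-N bond stays; the saddle point and the path are computed here for that adduct alone, in the gas phase.

Which bonds change? H5 passes from B5 to C3: the B5-H5 bond breaks and the new bond H5-C3 forms. In the same step, C3-N2 drops to a single bond.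

What stands at these atoms in the product? C3 bears the former H5 beside its methyl groups, and the unit is an isopropyl group on N2. B5 has three neighbours, its two methyl groups and N2, and carries no formal charge. N2, with B5, C3 and the ring carbon as neighbours, is neutral as well.

The geometries are those optimised in the gas phase, and a solvent model enters by single-point energies on them; barriers are heights above the reactant at its lowest located minimum; the barriers told here are electronic energies, all at B3LYP-D3(BJ)/def2-SVP. For this step the calculation gives a barrier of 18.9 kcal/mol in the gas phase and of 21.3 kcal/mol in a conductor-like polarizable continuum model of acetonitrile, a shift of +2.4 kcal/mol with the change of medium.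

Taking the 108 counted steps of the class together, eight of ten shifts lie from +1.9 kcal/mol to +3.3 kcal/mol, around a median of +2.7 kcal/mol; this step is one of the counted; it lies within that span.

Should a further step of the class come up, add 2.7 kcal/mol to the value in the gas phase, and the result estimates that step's barrier in the conductor-like model of acetonitrile, the margin being 0.8 kcal/mol (so far does the span reach from its median); such a margin leaves the continuum model's own error aside. With this step's own numbers the rule reads 18.9 kcal/mol plus 2.7 kcal/mol, or 21.6 kcal/mol; in the conductor-like model of acetonitrile the calculation finds 21.3 kcal/mol; the gap, 0.3 kcal/mol, lies inside the margin; the barrier in the gas phase, left as it is, lies 2.4 kcal/mol from the value computed in the conductor-like model of acetonitrile.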